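Which bonds have to be made and broken in `[CH2:1]=[S+:7][O-:9].CC/[CH:2]=[CH:4]/C=O>>CC[C@@H:2]1[O:9][S:7][CH2:1][C@H:4]1C=O`? Two bonds form, C1-C4 and O9-C2. No bond breaks outright: C1-S7 drops to a single bond, and so does C4-C2. S7-O9 is drawn as a single bond on both sides of the arrow.

Which atoms are involved on each side? The smaller partner is a chain of three heavy atoms: the methylene carbon C1, then S7, then O9. The drawing puts a formal plus on S7 and a formal minus on O9. The other partner is an aldehyde with a carbon-carbon double bond between C2 and C4. C2 carries the ethyl group, and C4 carries the formyl group.

Which end meets which? The methylene carbon C1 joins C4, the carbon that bears the formyl group. The oxygen O9 joins C2, the carbon that bears the ethyl group. The three atoms of one partner and the two of the other thus end up in one ring.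

What does the product look like as drawn? Walking round the ring gives C2, O9, S7, C1, C4 and back to C2, so it is a five-membered ring with sulfur and oxygen as neighbours. The ethyl group and the formyl group stay outside it, on adjacent ring carbons. The formyl group's carbon-oxygen double bond stands unchanged on both sides of the arrow. C2 and C4 each carry four different groups, and the drawing fixes the configuration of both. The product as drawn bears no formal charges.

What shape does the step take on its way there? C1-C4 and O9-C2 form in the same step. Its transition state is endo, with the formyl group's carbonyl s-trans to the reacting C4-C2 double bond, and there the reacting atoms form a ring of five atoms.

Energies are electronic, at B3LYP-D3(BJ)/def2-SVP; the barrier is counted from the complex of the two partners; each number in a solvent rests on single points at the gas-phase geometries and is set against the gas phase; 0.5 kcal/mol or less counts as about the same. The calculation gives this step a barrier of 14.9 kcal/mol in the gas phase. The conductor-like model raises the barrier by 0.3 kcal/mol in acetonitrile and raises it by 0.2 kcal/mol in toluene: both count as about the same as in the gas phase. SMD lowers the barrier by 0.4 kcal/mol in acetonitrile and lowers it by 0.3 kcal/mol in toluene: both count as about the same as in the gas phase. Between the conductor-like model and SMD the barrier differs most for acetonitrile: by 0.7 kcal/mol, SMD's being the lower.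

Charges are IAO charges. The labelled atoms are C1, S7 and O9 of the three-atom partner and C2 and C4 of the aldehyde, and at them C1-C4 and O9-C2 form while C1-S7 and C4-C2 drop to a single bond. At the transition state the labelled atoms bear 0.50 e less charge, signs aside, than at the reactant end of the path. Of every 100 steps computed alike whose labelled atoms bear over 0.10 e less charge, signs aside, at the transition state, acetonitrile in the conductor-like model lowers the barrier in 31, leaves it about the same in 35 and raises it in 34: this step is one of the 35 with about the same barrier; in SMD acetonitrile leaves this step's barrier about the same. A basis as small as def2-SVP describes oxidised sulfur poorly. This step's gas-phase barrier is better taken from ωB97M-V/def2-TZVP, which on the same geometries gives 23.1 kcal/mol.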